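In `[CH:5]#[N+:3][S-:4].CO[C@@H](C)[CH:9]=[O:2]>>CO[C@@H](C)[C@H:9]1[S:4][N:3]=[CH:5][O:2]1` the bonds to be made are C5-O2 and S4-C9. Nothing in the drawing has to break outright: C5-N3 drops to a double bond, and O2-C9 drops to a single bond. The nitrile sulfide carries a formal positive charge on N3 and a formal negative charge on S4. The drawn product holds a five-membered ring.

As drawn, from left to right, this step is a 1,3-dipolar cycloaddition of a nitrile sulfide to a carbonyl group.

What has to be known before anyone quotes a barrier for this step? How high does the saddle point stand? And which of the several correct numbers that go by the name of barrier is meant? A height needs a reference: energies are given in electronic energy at ωB97M-V/def2-TZVP//B3LYP-D3(BJ)/def2-SVP in the gas phase, unless something else is named, and a barrier is counted from the separated molecules. On that footing the step has a 4.3 kcal/mol barrier in electronic energy above the separated molecules at ωB97M-V/def2-TZVP//B3LYP-D3(BJ)/def2-SVP in the gas phase.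

Is that the figure to rely on? It holds electronic energy alone, and a sceptic asks next what each further term does to it. With zero-point energy included, the calculation reaches a 6.1 kcal/mol barrier in electronic energy with zero-point energy above the separated molecules at ωB97M-V/def2-TZVP//B3LYP-D3(BJ)/def2-SVP in the gas phase. For the shift itself, going from electronic energy to electronic energy with zero-point energy at B3LYP-D3(BJ)/def2-SVP in the gas phase raises the barrier, counted from the separated molecules, by 1.8 kcal/mol.

What about enthalpy? Here the step has a 5.2 kcal/mol barrier in enthalpy above the separated molecules at ωB97M-V/def2-TZVP//B3LYP-D3(BJ)/def2-SVP in the gas phase. As for the shift, going from electronic energy to enthalpy at B3LYP-D3(BJ)/def2-SVP in the gas phase moves the barrier, counted from the separated molecules, by 0.9 kcal/mol, which counts as about the same.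

Free energy is the next kind to examine. The harmonic treatment gives a 17.1 kcal/mol barrier in free energy (harmonic, 1 atm) above the separated molecules at ωB97M-V/def2-TZVP//B3LYP-D3(BJ)/def2-SVP in the gas phase. Going from electronic energy to free energy (harmonic, 1 atm) at B3LYP-D3(BJ)/def2-SVP in the gas phase raises the barrier, counted from the separated molecules, by 12.8 kcal/mol.

Does that figure depend on how the low modes are handled? Treated after Grimme, they give a 17.7 kcal/mol barrier in free energy (low modes after Grimme, 1 atm) above the separated molecules at ωB97M-V/def2-TZVP//B3LYP-D3(BJ)/def2-SVP in the gas phase.

One choice is still open, and it has to be named whenever a free energy is quoted. A standard state is the reference concentration of a free energy: every species is taken at that fixed concentration. What does the molar standard state do to the harmonic figure? The harmonic treatment then gives a 15.3 kcal/mol barrier in free energy (harmonic, 1 M) above the separated molecules at ωB97M-V/def2-TZVP//B3LYP-D3(BJ)/def2-SVP in the gas phase. With the low modes after Grimme, the same standard state gives a 15.8 kcal/mol barrier in free energy (low modes after Grimme, 1 M) above the separated molecules at ωB97M-V/def2-TZVP//B3LYP-D3(BJ)/def2-SVP in the gas phase.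

Where does the step lead once the ring has closed? The step shows a -30.7 kcal/mol reaction energy in electronic energy between the minima at the two ends of the path at B3LYP-D3(BJ)/def2-SVP in the gas phase. The step has a -38.6 kcal/mol reaction energy in electronic energy between the minima at the two ends of the path at ωB97M-V/def2-TZVP//B3LYP-D3(BJ)/def2-SVP in the gas phase.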